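`CC(C)[N:5]1C[CH2:2]1`

An isopropyl group on N5 and a ring methylene next to C2 flank the reacting atoms in `CC(C)[N:5]1C[CH2:2]1>>CC(C)[NH+:5]1C[CH-:2]1`. The steps classed with this one are steps that start from one molecule, taken from two public data sets and computed anew; they share one pattern of bonds with it: a hydrogen-nitrogen bond forms and a carbon-hydrogen bond breaks. The sorting looks at the changing bonds and at which of them share an atom, at nothing beyond in the molecule; the members hold up to 9 non-hydrogen atoms.

The reactant `CC(C)[N:5]1C[CH2:2]1` is an aziridine: a three-membered ring of one nitrogen and two carbons, with six non-hydrogen atoms in the whole molecule, five carbons and one nitrogen. N5 is the ring nitrogen. It has three bonds to carbon, one to each ring carbon and one to the central carbon of the isopropyl group, and it has no hydrogen and no formal charge as drawn. That central carbon holds two methyl groups and one hydrogen. C2 is a ring carbon bonded to N5 and to the other ring carbon, and it carries two hydrogens, one of them named H2. The other ring carbon is an unlabelled methylene. The isopropyl group is the one substituent in the molecule, and C2 has nothing on it beyond its hydrogens.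

One bond breaks and one forms: C2-H2 breaks and N5-H2 forms. H2 starts on C2 and ends on N5, and these two atoms are directly bonded in the ring. The product `CC(C)[NH+:5]1[CH-:2]C1` has N5-H2 as its new bond: N5 now bears the former H2 and a formal positive charge, and C2 bears a single hydrogen and a formal negative charge.

The two barriers told here count from the minimum at the reactant end of the path; in this class one molecule passes through the saddle point; all at B3LYP-D3(BJ)/def2-SVP, geometries and harmonic frequencies too, as an ideal gas at 298.15 K and 1 atm. From electronic to Gibbs free energy a barrier adds three changes: zero-point energy, thermal enthalpy, and entropy times minus the temperature. In electronic energy the barrier is 68.5 kcal/mol, in free energy 65.2 kcal/mol: this step's correction comes to -3.3 kcal/mol. A lone molecule gives up neither its translation nor much of its rotation on the way up, so the entropy term stays small: -0.2 kcal/mol. Four in five of 197 counted steps of the class show a correction from -4.4 kcal/mol to -3.0 kcal/mol, median -3.7 kcal/mol; this step's correction lies inside that range. With only the electronic barrier of a further step in hand: take off 3.7 kcal/mol, keep 0.7 kcal/mol as margin; at least four of five counted steps lay inside. For this step the median correction gives 64.8 kcal/mol, the computed barrier 65.2 kcal/mol: a gap of 0.4 kcal/mol, inside the margin.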